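What has to be known before anyone quotes a barrier for this step? Begin with the step itself: `CCO[C@@H:1]1[C:8](=O)[CH:6]=[C:4]1OC>>CCO/[CH:1]=[C:4](\OC)[CH:6]=[C:8]=O`. The left side holds a four-membered ring with a carbonyl group in it. An ethoxy group and a hydrogen stand on C1, the neighbour of the carbonyl carbon C8, and a methoxy group stands on C4, which is doubly bonded to C6. On the right the ring is open. Reading across, C8-C1 breaks, C4-C1 rises to a double bond, C6-C4 drops to a single bond and C8-C6 rises to a double bond.

The step drawn here, read from left to right, is an electrocyclic ring opening of a cyclobutenone to a vinylketene.

How high is the saddle point? Above what is it counted? Does the figure stay put when the method changes, or when the surroundings change? And where does the path end?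

A figure for a barrier needs its conventions. Here, the level is ωB97M-V/def2-TZVP//B3LYP-D3(BJ)/def2-SVP in the gas phase, the energies are given in electronic energy and a barrier is counted from the reactant at its lowest located minimum, unless something else is named. With those in place, the saddle point comes out with a barrier that comes to 24.3 kcal/mol in electronic energy above the reactant at its lowest located minimum at ωB97M-V/def2-TZVP//B3LYP-D3(BJ)/def2-SVP in the gas phase.

What stands at the zero of that count? The reactant end of the path has a minimum of its own, and a sceptic asks for the count from there too. The calculation has a barrier that comes to 24.3 kcal/mol in electronic energy above the minimum at the reactant end of the path at ωB97M-V/def2-TZVP//B3LYP-D3(BJ)/def2-SVP in the gas phase.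

The next doubt concerns the method. What happens to the same saddle point and the same minima under other functionals and basis sets? On the geometries optimised at B3LYP-D3(BJ)/def2-SVP, the saddle point's and those of the minima on both sides, the barrier in electronic energy above the reactant at its lowest located minimum in the gas phase comes to 21.2 kcal/mol at B3LYP-D3(BJ)/def2-SVP, 21.9 kcal/mol at B3LYP/6-31G(d), 19.6 kcal/mol at B3LYP-D3(BJ)/def2-TZVP, 22.5 kcal/mol at PBE0-D3(BJ)/def2-TZVP and 24.3 kcal/mol at ωB97M-V/def2-TZVP. Each value also wants its distance from the first of them. One pair at a time: in electronic energy in the gas phase, the change from B3LYP-D3(BJ)/def2-SVP to B3LYP/6-31G(d)//B3LYP-D3(BJ)/def2-SVP moves the barrier, counted from the reactant at its lowest located minimum, by 0.7 kcal/mol: the two values count as about the same. Now the second pair: in electronic energy in the gas phase, the change from B3LYP-D3(BJ)/def2-SVP to B3LYP-D3(BJ)/def2-TZVP//B3LYP-D3(BJ)/def2-SVP lowers the barrier, counted from the reactant at its lowest located minimum, by 1.6 kcal/mol. And the third: in electronic energy in the gas phase, the change from B3LYP-D3(BJ)/def2-SVP to PBE0-D3(BJ)/def2-TZVP//B3LYP-D3(BJ)/def2-SVP raises the barrier, counted from the reactant at its lowest located minimum, by 1.3 kcal/mol.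

Do the surroundings touch the count? Four continuum calculations address this, two for each of two solvents. For the first solvent, going from the gas phase to a conductor-like polarizable continuum model of acetonitrile at B3LYP-D3(BJ)/def2-SVP, in electronic energy, raises the barrier, counted from the reactant at its lowest located minimum, by 2.2 kcal/mol. With the second model, going from the gas phase to the SMD (solvation model based on density) continuum model of acetonitrile at B3LYP-D3(BJ)/def2-SVP, in electronic energy, raises the barrier, counted from the reactant at its lowest located minimum, by 2.5 kcal/mol. The other solvent comes next: going from the gas phase to a conductor-like polarizable continuum model of toluene at B3LYP-D3(BJ)/def2-SVP, in electronic energy, raises the barrier, counted from the reactant at its lowest located minimum, by 1.2 kcal/mol. Its second model completes the set: going from the gas phase to the SMD (solvation model based on density) continuum model of toluene at B3LYP-D3(BJ)/def2-SVP, in electronic energy, raises the barrier, counted from the reactant at its lowest located minimum, by 1.5 kcal/mol.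

Where does the step lead? The path ends with a 6.3 kcal/mol reaction energy in electronic energy between the minima at the two ends of the path at B3LYP-D3(BJ)/def2-SVP in the gas phase. The step shows a 7.5 kcal/mol reaction energy in electronic energy between the minima at the two ends of the path at ωB97M-V/def2-TZVP//B3LYP-D3(BJ)/def2-SVP in the gas phase.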